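At the reactant end of the path, where every bond of the molecule is still as drawn, the structure is `COC(OC)c1cc[c:1]([N+:2]#[C-:9])cc1`, and the other end of the same path has `COC(OC)c1cc[c:1]([C:9]#[N:2])cc1`. The step drawn here, read from left to right, is a rearrangement of an isocyanide to a nitrile.

The reactant is a benzene ring with two substituents para to one another. One is the isocyano group, attached to the ring through its nitrogen. The other is a dimethoxymethyl group: a single carbon that bears one hydrogen and two methoxy groups and is attached directly to the ring.

Three atoms react. C1 is the ring carbon that carries the isocyano group. N2 is the nitrogen of that group, drawn with a formal positive charge and bonded to C1 and to C9. C9 is the terminal carbon of the group, drawn with a formal negative charge and bonded to N2 alone, through a triple bond.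

In the product the same ring carbon carries a cyano group. The group is made up of the same two atoms, now attached the other way round: C9 is bonded to C1, N2 is the terminal atom, and neither bears a formal charge. Reactant and product are therefore isomers.

Two bonds change in this step, one on each side of the ledger: C1-C9 forms and C1-N2 breaks. A carbon-nitrogen triple bond is drawn in both structures, so the two atoms of the group remain bonded to one another in reactant and product alike. The group stays on the same ring carbon as drawn, and what differs is the atom through which it is attached.

As for what sits at the reacting atoms, C1 is flanked by two ring carbons, each of which bears a hydrogen, so both positions next to C1 are free of substituents. The one substituent beyond the reacting group stands on the ring carbon opposite C1, three ring bonds away. The dimethoxymethyl group, its two methoxy groups and the remaining ring positions are drawn alike at both ends of the step.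

A bond's progress is the share made of its change in Wiberg bond order from end to end of the path; the energies, electronic, in the gas phase, at B3LYP-D3(BJ)/def2-SVP, count from the minimum at the reactant end of the path. The barrier comes to 42.2 kcal/mol, the reaction energy to -19.3 kcal/mol. The saddle point has C1-C9 at 1.64 Å (bond order 0.69) and C1-N2 at 1.79 Å (bond order 0.44). There the two forming and breaking bonds have come 61% of their way on the mean; in its class, 195 steps computed alike, the median is 61% and eight of ten lie between 53% and 62%: this step lies at that median. Three classes computed alike, in the order of their median reaction energies, each with that median and with the median of how far the bonds have come at its saddle points: a 1,3-dipolar cycloaddition of a nitrile ylide to an alkene, 166 steps: -61.9 kcal/mol, 23%; this step's class, 195 steps: -19.3 kcal/mol, 61%; a 1,5-electrocyclisation of a vinyldiazo compound to a 3H-pyrazole, 58 steps: -2.4 kcal/mol, 41%. On a next step of this step's class allow for 8 points to either side of the class's median: eight of ten or more of its steps lie within that. At the more reliable ωB97M-V/def2-TZVP the median reaction energy for the 1,3-dipolar cycloaddition of a nitrile ylide to an alkene would be about -70 kcal/mol in place of -61.9 kcal/mol. At ωB97M-V/def2-TZVP the median reaction energy for the 1,5-electrocyclisation of a vinyldiazo compound to a 3H-pyrazole would be about -9 kcal/mol in place of -2.4 kcal/mol.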